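`[CH:6]#[N+:7][NH-:3].c1cc([C:9]#[CH:8])ccn1>>c1cc(-[c:9]2[nH:3][n:7][cH:6][cH:8]2)ccn1`

`[CH:6]#[N+:7][NH-:3].c1coc([C:9]#[CH:8])n1>>c1coc(-[c:9]2[nH:3][n:7][cH:6][cH:8]2)n1`

One class holds both reactions shown: taken from left to right as drawn, either one is a 1,3-dipolar cycloaddition of a nitrile imine to an alkyne.

The 4-pyridyl member and the oxazol-2-yl member share one partner on the left-hand side, the nitrile imine `[CH:6]#[N+:7][NH-:3]`: a chain of C6, N7 and N3 with a triple bond C6-N7, a formal positive charge on N7 and a formal negative charge on N3. The second partner on the left-hand side is a terminal alkyne, with a hydrogen on C8 and the varied group on C9: `c1cc([C:9]#[CH:8])ccn1` in the 4-pyridyl member, `c1coc([C:9]#[CH:8])n1` in the oxazol-2-yl member. The right-hand side holds one molecule, `c1cc(-[c:9]2[nH:3][n:7][cH:6][cH:8]2)ccn1` in the 4-pyridyl member and `c1coc(-[c:9]2[nH:3][n:7][cH:6][cH:8]2)n1` in the oxazol-2-yl member, in which C9, N3, N7, C6 and C8 make up a five-membered ring and the formal charges are gone. Two bonds form, C6-C8 and N3-C9. The triple bonds C6-N7 and C8-C9 are gone, and each of these atom pairs is joined by a ring bond on the right-hand side. The changed group is the substituent on C9. In the 4-pyridyl member it is a six-membered ring with one nitrogen, attached through the carbon opposite that nitrogen; in the oxazol-2-yl member it is a five-membered ring, attached through the carbon between its oxygen and its nitrogen. On the left-hand side this group sits directly on C9, an atom of the triple bond; on the right-hand side it sits on that same atom, now the ring atom bonded to N3 and C8.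

A difference of 1.0 kcal/mol or less is too close to call; above that, the lower reaction energy is the more negative or less positive one; neither the kind of energy nor the level changes: each number is an electronic reaction energy at B3LYP-D3(BJ)/def2-SVP; reactants and products keep their gas-phase structures, and the solvent model is applied to these in a single-point calculation; for both members the reaction energy is taken between the separate, relaxed molecules of the two sides, right-hand side less left-hand side.

In the gas phase, -111.0 kcal/mol is computed as the reaction energy of the 4-pyridyl member, -116.2 kcal/mol as that of the oxazol-2-yl member; the difference comes to 5.2 kcal/mol, and the lower value belongs to the oxazol-2-yl member.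

In a conductor-like polarizable continuum model of toluene the reaction energy of the 4-pyridyl member is -110.5 kcal/mol and that of the oxazol-2-yl member -114.3 kcal/mol: the oxazol-2-yl member is lower in reaction energy by 3.8 kcal/mol.

The difference, the oxazol-2-yl member's reaction energy less the 4-pyridyl member's, is what a formal exchange would cost or give: the oxazol-2-yl member's reaction forwards together with the 4-pyridyl member's backwards.

The step from the gas phase to the conductor-like model of toluene changes the reaction energy of the 4-pyridyl member by +0.5 kcal/mol and that of the oxazol-2-yl member by +1.9 kcal/mol; the difference was -5.2 kcal/mol and becomes -3.8 kcal/mol: a change of 1.4 kcal/mol.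

For 114 pairs from 136 reactions of the class, the median shift of a reaction energy is 0.8 kcal/mol in size, the median change of a difference 0.3 kcal/mol; eight in ten differences change by 0.7 kcal/mol or less; 87 pairs can be ranked in the gas phase, and in the conductor-like model of toluene the ranking is unchanged in 83, reversed in none and lost, as too close, in 4; that count includes this pair.

Looking ahead to the next pair of this class, carry the difference in the gas phase over unchanged; eight times out of ten the difference in the conductor-like model of toluene lies within 0.7 kcal/mol of that; of the 87 ranked pairs the ranking survives in 83; one reaction energy alone shifts by 0.8 kcal/mol in the median, at least double the 0.3 kcal/mol of a difference; agreement between the two settings is counted; the accuracy of the continuum model is a separate matter.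

This pair's own difference changes by 1.4 kcal/mol between the two settings, outside the rule's 0.7 kcal/mol; in the gas phase as in the conductor-like model of toluene, the lower reaction energy belongs to the oxazol-2-yl member.

How often such an estimate holds was counted on some computed cases of the class; for further cases it may hold less often.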